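`C[C:8](C)=[N+:9](c1cccc(F)c1)[BH3-:7]>>C[CH:8](C)[N:9](c1cccc(F)c1)[BH2:7]`

`C[C:8](C)=[N+:9](C1CC1)[BH3-:7]>>C[CH:8](C)[N:9](C1CC1)[BH2:7]`

Read from left to right, both reactions drawn here are of one class: each is a hydride shift from boron to carbon in the Lewis adduct of a borane and an imine.

One thing differs between the two drawings: the group on N9. The 3-fluorophenyl member has a benzene ring there, with fluorine meta to the ring carbon attached to nitrogen. The cyclopropyl member has a three-membered carbon ring there, attached through one of its carbons.

The rest of the two molecules is identical. C8 is the imine carbon and carries two methyl groups. N9 is the imine nitrogen and also holds B7, a boron with three hydrogens, H7 among them. As drawn, N9 carries the plus charge and B7 the minus charge.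

The bond changes are the same in both reactions. H7-C8 forms and B7-H7 breaks, taking H7 from boron to the imine carbon. In the same step, C8-N9 drops to a single bond, and B7 stays attached to N9.

The changed group stands directly on N9, the atom joined to both C8 and B7. Its own bond to N9 neither forms nor breaks.

The products are neutral aminoboranes. In each, N9 carries the varied group, an isopropyl group built on C8, and B7 with its two remaining hydrogens.

Both members' barriers are counted from the reactant at its lowest located minimum; the numbers compared are electronic energies in the gas phase; no structure is optimised anew for either level: the geometries are those of B3LYP-D3(BJ)/def2-SVP; a gap is called only where it is larger than 1.0 kcal/mol.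

For the 3-fluorophenyl member the barrier at M06-2X/def2-TZVP is 24.8 kcal/mol, for the cyclopropyl member it is 24.2 kcal/mol; at 0.6 kcal/mol apart the two are too close to call.

The barriers at ωB97M-V/def2-TZVP are 25.3 kcal/mol for the 3-fluorophenyl member and 23.8 kcal/mol for the cyclopropyl member: the two lie 1.5 kcal/mol apart, and the cyclopropyl member has the lower barrier.

Going from M06-2X/def2-TZVP to ωB97M-V/def2-TZVP, the barrier of the 3-fluorophenyl member moves by +0.5 kcal/mol, that of the cyclopropyl member by -0.4 kcal/mol; the cyclopropyl member's barrier less the 3-fluorophenyl member's makes a gap of -0.6 kcal/mol before the change and of -1.5 kcal/mol after, a move of 0.9 kcal/mol.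

Taking the counted pairs of the class together, 115 pairs of 80 reactions, the sizes of the moves have these medians: 0.5 kcal/mol for a barrier, 0.4 kcal/mol for a gap; for eight of ten gaps the move is 0.8 kcal/mol or less; the order that is called at M06-2X/def2-TZVP, in 73 pairs, stands at ωB97M-V/def2-TZVP in 70, is turned round in none and is too close to call in 3; this pair is one of those counted.

Where a further pair of the class comes in, carry the gap over from M06-2X/def2-TZVP to ωB97M-V/def2-TZVP unchanged and allow 0.8 kcal/mol, which covers eight cases of ten; the barriers themselves move somewhat further: 0.5 kcal/mol in the median against 0.4 kcal/mol, less than twice as far; the 0.8 kcal/mol comes from the spread of the gaps' moves and holds nothing of the error of either level.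

For this pair the gap's move is 0.9 kcal/mol: beyond the 0.8 kcal/mol of eight in ten; the order of the two is too close to call at M06-2X/def2-TZVP and called at ωB97M-V/def2-TZVP, with the cyclopropyl member the lower.

How often such an estimate holds was counted on some computed cases of the class; for further cases it may hold less often.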